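`Clc1ccc([N:2]=[N+:1]=[N-:6])cc1.COC(=O)[CH:3]=[CH2:9]`

Start with the ring of five reacting atoms at the saddle point of this step, N2, N1, N6, C3 and C9, and keep them in view as you read the reaction as drawn: `Clc1ccc([N:2]=[N+:1]=[N-:6])cc1.COC(=O)[CH:3]=[CH2:9]>>COC(=O)[C@H:3]1[N:6]=[N:1][N:2](c2ccc(Cl)cc2)[CH2:9]1`. As drawn, from left to right, this step is a 1,3-dipolar cycloaddition of an azide to an alkene.

What can you read off the drawing? Walk along the three nitrogens from the aryl end. N2 carries the chlorophenyl ring, N1 is the middle atom with the formal plus charge, and N6 is the terminal atom with the formal minus charge. On the other partner, C3 bears the ester group and C9 is the methylene end. Two bonds form, N2-C9 and N6-C3. Meanwhile C9-C3 drops to a single bond, and so does N2-N1. The formal charges are gone in the drawn product.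

Where do the energies come from? The saddle point and the minima on both sides were optimised at B3LYP-D3(BJ)/def2-SVP, and every other level you meet here is a single point on those geometries. So you have three questions. How high is the barrier at the geometry's own level? What does each other level give? How large is the shift each time?

Here the level is B3LYP-D3(BJ)/def2-SVP in the gas phase, energies are told in electronic energy and a barrier is measured from the separated molecules, save where something else is named. For the climb to the saddle point, the calculation gives a barrier of 10.7 kcal/mol above the separated molecules, in electronic energy at B3LYP-D3(BJ)/def2-SVP in the gas phase. Between the two sides of the step stands a -26.0 kcal/mol reaction energy between the separate, relaxed molecules of the two sides, in electronic energy at B3LYP-D3(BJ)/def2-SVP in the gas phase.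

What happens if you strip off the dispersion term and keep the basis set? The climb now comes out as a barrier of 17.3 kcal/mol above the separated molecules, in electronic energy at B3LYP/def2-SVP//B3LYP-D3(BJ)/def2-SVP in the gas phase. For the two sides you get a -19.9 kcal/mol reaction energy between the separate, relaxed molecules of the two sides, in electronic energy at B3LYP/def2-SVP//B3LYP-D3(BJ)/def2-SVP in the gas phase. At B3LYP-D3(BJ)/def2-SVP, in electronic energy, the D3(BJ) dispersion term lowers the barrier, counted from the separated molecules, by 6.6 kcal/mol.

Next, put the dispersion term back and change the basis set. On those geometries you now get a barrier of 14.2 kcal/mol above the separated molecules, in electronic energy at B3LYP-D3(BJ)/def2-TZVP//B3LYP-D3(BJ)/def2-SVP in the gas phase. Its counterpart for the two sides is a -19.6 kcal/mol reaction energy between the separate, relaxed molecules of the two sides, in electronic energy at B3LYP-D3(BJ)/def2-TZVP//B3LYP-D3(BJ)/def2-SVP in the gas phase. Going from B3LYP-D3(BJ)/def2-SVP to B3LYP-D3(BJ)/def2-TZVP//B3LYP-D3(BJ)/def2-SVP, in electronic energy in the gas phase, raises the barrier, counted from the separated molecules, by 3.5 kcal/mol.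

Now turn to ωB97X-D/6-311+G(d,p). Here you find a barrier of 15.7 kcal/mol above the separated molecules, in electronic energy at ωB97X-D/6-311+G(d,p)//B3LYP-D3(BJ)/def2-SVP in the gas phase. The two sides stand at a -29.0 kcal/mol reaction energy between the separate, relaxed molecules of the two sides, in electronic energy at ωB97X-D/6-311+G(d,p)//B3LYP-D3(BJ)/def2-SVP in the gas phase. Going from B3LYP-D3(BJ)/def2-SVP to ωB97X-D/6-311+G(d,p)//B3LYP-D3(BJ)/def2-SVP, in electronic energy in the gas phase, raises the barrier, counted from the separated molecules, by 5.0 kcal/mol.

And the last one, ωB97X-D/def2-TZVP? On the same geometries you arrive at a barrier of 18.2 kcal/mol above the separated molecules, in electronic energy at ωB97X-D/def2-TZVP//B3LYP-D3(BJ)/def2-SVP in the gas phase. For the two sides you have a -26.4 kcal/mol reaction energy between the separate, relaxed molecules of the two sides, in electronic energy at ωB97X-D/def2-TZVP//B3LYP-D3(BJ)/def2-SVP in the gas phase. Going from B3LYP-D3(BJ)/def2-SVP to ωB97X-D/def2-TZVP//B3LYP-D3(BJ)/def2-SVP, in electronic energy in the gas phase, raises the barrier, counted from the separated molecules, by 7.5 kcal/mol.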